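Take the reactant end of the path, before any bond has started to change: one neutral molecule, with selenium at its centre. The reaction as drawn is `C[C@@H:4]([CH3:9])[Se@@:1](c1ccc(C(F)(F)F)cc1)=[O:8]>>C[CH:4]=[CH2:9].FC(F)(F)c1ccc([Se:1][OH:8])cc1`. As drawn, from left to right, this step is a selenoxide syn elimination.

The substrate, read the way a chemist reads a scheme, is `C[C@@H:4]([CH3:9])[Se@@:1](c1ccc(C(F)(F)F)cc1)=[O:8]`. Se1 carries three groups. O8 is attached to it by a double bond as drawn. The second group is an aryl ring: a benzene ring joined to Se1 through one carbon, with a trifluoromethyl group on the carbon straight across the ring. The third is an isopropyl group, joined through C4. C4 carries Se1, one hydrogen and two methyl groups. One of those methyl groups is C9, and H9 is one of its three hydrogens. The other methyl group stays on C4 from one end of the path to the other.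

Now count what has to happen at those atoms. H9 leaves C9 and ends up on O8: H9-C9 breaks and H9-O8 forms. C4-Se1 breaks as well, and that takes the isopropyl group off selenium. C9-C4 rises to a double bond, and Se1-O8 drops to a single bond. That makes two bonds broken and one new bond, plus one carbon-carbon bond that gains double-bond character and the selenium-oxygen bond that loses it.

One reactant gives two products. The three carbons of the isopropyl group leave as the alkene `[CH2:9]=[CH:4]C`, propene, with C4 carrying one hydrogen and the methyl group, and C9 as a methylene end. The selenium and its aryl ring leave as `FC(F)(F)c1ccc([Se:1][OH:8])cc1`, in which Se1 has two neighbours, the ring carbon and O8, and O8 carries the former H9 as a hydroxyl group. The aryl ring and its trifluoromethyl group are drawn the same at both ends.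

Beyond the bonds that change, the reacting atoms bear these groups: a methyl group on C4, two hydrogens on C9 besides H9, and on Se1 the aryl ring with its trifluoromethyl group. At the saddle point of this step, how far have H9-O8, H9-C9 and C4-Se1 come?

Energies are electronic, at B3LYP-D3(BJ)/def2-SVP in the gas phase, counted from the minimum at the reactant end of the path; how far a bond has come means the share made of its change in Wiberg bond order between the path's two ends. 17.1 kcal/mol is the barrier, -5.1 kcal/mol the reaction energy. At the saddle point H9-O8 measures 1.34 Å (bond order 0.36), H9-C9 measures 1.29 Å (bond order 0.53) and C4-Se1 measures 2.56 Å (bond order 0.39). The 35 steps of its class, computed alike, have a median of 46% for how far the three forming and breaking bonds have come at the saddle point, and eight of ten lie between 44% and 48%; here it is 47% on the mean: this step lies at the upper edge of that span, within a point of its end. Halved at the median of their reaction energies, -6.7 kcal/mol, these steps show a median of 46% at the saddle points of the more downhill half and of 47% in the other half: within a point of each other: in this class the two halves do not part; this step is of the less downhill half. Beside two other classes computed alike, from the most downhill on, each with its median reaction energy and the median of how far the bonds have come at its saddle points: a 1,3-dipolar cycloaddition of a nitrone to an alkyne, 228 steps: -43.2 kcal/mol, 31%; this step's class, 35 steps: -6.7 kcal/mol, 46%; a loss of dihydrogen from a five-membered ring (a 1,4-elimination across the ring), 159 steps: +9.0 kcal/mol, 47%. In this step's class the bonds have come within 2 points of the class's median in eight of ten or more of the steps: so much to allow for on a next step of the class. B3LYP-D3(BJ)/def2-SVP puts this step's barrier too low: on the same geometries ωB97M-V/def2-TZVP gives 25.4 kcal/mol.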